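Picture yourself handed two drawings and nothing else. On seeing them, the forecaster thought of a shift of a saturated carbon from one carbon to another, with a nitrogen as the bridge between them.

Let us read the drawings ourselves. The reactant is `C[CH2:5][C:8](=O)[N:1]=[C:9]=N` and the product is `[H]/N=[C:9](\[N:1]=[C:8]=O)[CH2:5]C`. In the reactant the methylene carbon C5 of the ethyl group is bonded to C8, the carbon that carries the oxygen. In the product C5 is bonded to C9 instead. What has to change? C5-C9 forms and C5-C8 breaks. N1 is bonded to both C8 and C9 on either side of the arrow, so the reacting atoms C5, C8, N1 and C9 make a ring of four atoms.

How high did the forecaster put the barrier? The forecaster reasoned that a saturated carbon has no lone pair and no pi system to spread the two partial bonds over. It reasoned that the cumulated unit would have to bend sharply for C9 to reach the methylene carbon. A costly four-centre shift was therefore expected, and the ethyl group was expected to help only slightly. And the position of the saddle point? The forecaster thought that the product would lie somewhat below the reactant. The forecaster argued that a four-centre migration should keep both partial bonds long and alike in length, and it reasoned that the transition state would therefore be central. The breaking bond was expected to be slightly the shorter of the two.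

Now to the calculation, geometry before energy. The saddle point shows C5-C9 at 2.06 Å and C5-C8 at 1.96 Å at the transition state. Before you look at bond orders, a word on what they are: the charges are IAO charges and the bond orders are of Wiberg's kind, in the IAO basis, at B3LYP-D3(BJ)/def2-SVP on the data set's geometries. The calculation gives C5-C9 with a bond order of 0.36 at the transition state and C5-C8 with a bond order of 0.43. The two bonds to the bridging nitrogen appear as C8-N1 with a bond order of 1.34 and N1-C9 with a bond order of 1.28. On how far the two changing bonds have come: C5-C9 has made 36% of its change in bond order, and C5-C8 has made 57% of its change in bond order. The charges show C5 with a charge of -0.40 e, set between C8 with a charge of 0.51 e and C9 with a charge of 0.40 e.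

Next you need energies, and with them a convention: barriers are counted from the reactant as the data set optimised it on its own; unless something else is named they are given in electronic energy, in the gas phase, at B3LYP-D3/TZVP. The RGD1 data set gives the energies, at B3LYP-D3/TZVP; ours, on the set's geometries, are the bond orders and charges, at B3LYP-D3(BJ)/def2-SVP; the set assigned the saddle point to this reaction with a trained classifier, and it reports no path followed from it at a DFT level. How high is the climb? The calculation gives a barrier in electronic energy at B3LYP-D3/TZVP in the gas phase (above the reactant as the data set optimised it on its own) that comes to 72.0 kcal/mol. Between the two sides it gives a -7.7 kcal/mol reaction energy in electronic energy at B3LYP-D3/TZVP in the gas phase (between the molecules of the two sides, each as the data set optimised it on its own). For the way back it gives a reverse barrier of 79.7 kcal/mol in electronic energy at B3LYP-D3/TZVP in the gas phase (above the product as the data set optimised it on its own).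

Now take the items one at a time. On the forming bond: the blind forecast of 2.15 Å for C5-C9 at the transition state came out 0.09 Å too long, which counts as a hit. On the breaking bond: the forecast of 2.10 Å for C5-C8 came out 0.14 Å too long, which counts as a hit. On the position of the saddle point: the blind forecast that the transition state would be central holds: the saddle point is central. On the barrier: the blind forecast of 46.0 kcal/mol for the barrier in electronic energy at B3LYP-D3/TZVP in the gas phase (above the reactant as the data set optimised it on its own) came out 26.0 kcal/mol too low.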